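`C[C:3]1=[CH:1][CH2:5][S:9](=O)(=O)[CH2:6][CH:8]=[C:10]1c1ncco1>>C/[C:3]([CH:1]=[CH2:5])=[C:10](\c1ncco1)[CH:8]=[CH2:6].O=[S:9]=O`

`C[C:3]1=[CH:1][CH2:5][S:9](=O)(=O)[CH2:6][CH:8]=[C:10]1c1ccc(F)cc1>>C/[C:3]([CH:1]=[CH2:5])=[C:10](\c1ccc(F)cc1)[CH:8]=[CH2:6].O=[S:9]=O`

Taken from left to right as drawn, each of the two reactions is a cheletropic loss of sulfur dioxide from a 2,7-dihydrothiepine 1,1-dioxide to a hexa-1,3,5-triene whose middle double bond is cis along the chain.

The single change between the two structures is the group on C10: the oxazol-2-yl member carries an oxazol-2-yl group there, the 4-fluorophenyl member a 4-fluorophenyl group. On the left-hand side of each reaction stands one molecule, a seven-membered ring of six carbon atoms and one sulfur atom, and that sulfur atom bears two oxygen atoms. The ring atoms in sequence are S9, C5, C1, C3, C10, C8 and C6, with double bonds at C1-C3 and C10-C8. On the right-hand side stand two molecules: sulfur dioxide, which holds S9 and its two oxygen atoms, and an open chain of six carbon atoms in the sequence C5, C1, C3, C10, C8, C6. The same bonds change in both members. C5-S9 breaks and C6-S9 breaks. C5-C1, C3-C10 and C8-C6 each rise to a double bond. C1-C3 and C10-C8 each drop to a single bond. The changed group sits on C10 on both sides, directly on an atom whose bonds change: on the left-hand side C10 belongs to the ring double bond with C8, on the right-hand side to the double bond with C3 in the middle of the chain. C10 has no bond to S9; on the left-hand side C8 stands between C10 and C6.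

The level B3LYP-D3(BJ)/def2-SVP and electronic energy are common to the four reaction energies; lower means more negative or less positive, and a lower member is named only where the two differ by more than 1.0 kcal/mol; in the solvent model no structure is relaxed again: reactants and products stand as optimised in the gas phase; either member's reaction energy is a difference between the separate, relaxed molecules of the two sides: right-hand side less left-hand side.

In the gas phase the reaction energy of the oxazol-2-yl member is 18.9 kcal/mol and that of the 4-fluorophenyl member 16.6 kcal/mol, so that the 4-fluorophenyl member lies 2.3 kcal/mol lower.

The oxazol-2-yl member's reaction energy in a conductor-like polarizable continuum model of acetonitrile amounts to 21.1 kcal/mol, the 4-fluorophenyl member's to 20.0 kcal/mol; the two differ by 1.1 kcal/mol, with the 4-fluorophenyl member the lower.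

Subtracting the oxazol-2-yl member's reaction energy from the 4-fluorophenyl member's gives the energy of a formal exchange: the 4-fluorophenyl member's reaction forwards, the oxazol-2-yl member's backwards.

From the gas phase to the conductor-like model of acetonitrile, +2.2 kcal/mol is the shift of the oxazol-2-yl member's reaction energy and +3.4 kcal/mol that of the 4-fluorophenyl member's; with its sign, the difference is -2.3 kcal/mol before and -1.1 kcal/mol after the change, 1.2 kcal/mol apart.

In this class, where 128 pairs of 92 reactions are counted, the median shift of a reaction energy is 3.0 kcal/mol in size, the median change of a difference 0.4 kcal/mol; eight in ten differences change by 0.7 kcal/mol or less; for the 82 pairs that can be ranked in the gas phase, the ranking in the conductor-like model of acetonitrile is the same in 70, reversed in none and too close to call in 12; the pairs counted for the class include this pair.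

On a further pair from this class, the difference in the conductor-like model of acetonitrile can be put equal to the one in the gas phase, a rule that is off by 0.7 kcal/mol or less eight times out of ten; the ranking is kept in 70 of 82 ranked pairs; one reaction energy alone shifts by 3.0 kcal/mol in the median, at least double the 0.4 kcal/mol of a difference; the counts compare one setting with the other and give no verdict on the continuum model.

For this pair the rule is off by 1.2 kcal/mol, a miss outside the 0.7 kcal/mol that covers eight pairs in ten; the 4-fluorophenyl member stays the lower member, in the gas phase and in the conductor-like model of acetonitrile.

How often such an estimate holds was counted on some computed cases of the class; for further cases it may hold less often.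

With the geometries unchanged, a better level, ωB97M-V/def2-TZVP, gives gas-phase reaction energies of +26.4 kcal/mol for the oxazol-2-yl member and +24.1 kcal/mol for the 4-fluorophenyl member.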